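`N/[N:3]=[C:7](\O)[CH:1]=[CH2:6]`

What has to be known about this ring closure, and in what order can it be asked? Start with the ring of atoms in which the bonds change. It has four members: N3, C7, C1 and C6. In the reactant `N/[N:3]=[C:7](\O)[CH:1]=[CH2:6]` they form an open chain, N3 doubly bonded to C7, C7 singly bonded to C1, C1 doubly bonded to the terminal methylene carbon C6. C7 carries the hydroxyl group and N3 carries the amino group. In the product `N[N:3]1[CH2:6][CH:1]=[C:7]1O` the chain is closed into a four-membered ring, with both groups still on the same atoms.

Reading the two drawings side by side gives the list of changes. C6-N3 forms, and this is the one new bond. C1-C6 drops to a single bond. C7-C1 rises to a double bond. C7-N3 drops to a single bond. No atom leaves the molecule and none enters it.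

That much the drawings tell. They leave several things open. How long is the new bond at successive places on the way? How high does the energy stand at those places? Where on the way does the transition state lie? Does the path pass through an intermediate?

Before any number can be trusted, its conventions must be fixed. For the energies, the level is B3LYP-D3(BJ)/def2-SVP in the gas phase and the energies are given in electronic energy, unless something else is named; a barrier is counted from the minimum at the reactant end of the path. For the bonding, bond orders are Wiberg bond orders in the IAO basis.

On the question of an intermediate, the calculation finds that the path runs in one stage.

Now the walk from the reactant end. The thing to look at is the separation between the methylene carbon and the imine nitrogen, and what the molecule has paid for it. According to the calculation, 25% into the stretch of the path in which the bonds change, the electronic energy at B3LYP-D3(BJ)/def2-SVP in the gas phase stands at 36.2 kcal/mol above the minimum at the reactant end of the path; C6-N3 is 2.26 Å long (bond order 0.24).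

The next thing to ask is where the top is. The calculation finds that the transition state lies at 57% of the stretch of the path in which the bonds change. As for its character, judged by how far the bond changes have come, the transition state is central. How far has the new bond come by then? For a marker, C6-N3 is half changed at 51% of the stretch of the path in which the bonds change.

How high is that top? The calculation gives a 46.0 kcal/mol barrier in electronic energy above the minimum at the reactant end of the path at B3LYP-D3(BJ)/def2-SVP in the gas phase. A sceptic wants a second opinion on the same geometry, and the calculation supplies a 47.5 kcal/mol barrier in electronic energy above the minimum at the reactant end of the path at ωB97M-V/def2-TZVP//B3LYP-D3(BJ)/def2-SVP in the gas phase.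

What remains is the far side of the summit. There the ring is to be inspected once again, with the same two things in view: the length of the closing bond and the energy of the molecule. At the product end of the stretch, 98% into the stretch of the path in which the bonds change, the electronic energy at B3LYP-D3(BJ)/def2-SVP in the gas phase stands at 32.5 kcal/mol above the minimum at the reactant end of the path; C6-N3 is 1.61 Å long (bond order 0.89).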